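Question: which bonds are made and broken in `[N-:2]=[N+:4]=[O:9].CC(=O)[C:5](C)=[CH2:6]>>CC(=O)[C@@:5]1(C)[O:9][N:4]=[N:2][CH2:6]1`, and what does the calculation give for the barrier of this step?

As drawn, from left to right, this step is a 1,3-dipolar cycloaddition of nitrous oxide to an alkene.

The bonds O9-C5 and N2-C6 have to be made, and none breaks as drawn. Nitrous oxide is a chain of three atoms, N2, N4 and O9, with a formal negative charge on the terminal N2 and a formal positive charge on N4. The alkene partner is a ketone: C6 is a methylene end, and C5 bears a methyl group and an acetyl group. O9-N4 drops to a single bond, and C5-C6 drops to a single bond. The product holds a new five-membered ring with no formal charge, and C5 now bears O9 as well as its methyl and acetyl groups.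

On geometries from B3LYP-D3(BJ)/def2-SVP throughout: electronic energies in the gas phase, with barriers from the separated molecules.

Between B3LYP-D3(BJ)/def2-SVP and B3LYP-D3(BJ)/def2-TZVP this step's barrier moves by +4.0 kcal/mol: from 22.7 kcal/mol to 26.7 kcal/mol.

The median move among 284 steps of its class computed alike is +3.4 kcal/mol; eight of ten moves range from +3.0 kcal/mol to +4.0 kcal/mol: this step lies at the upper edge of that span.

Take what B3LYP-D3(BJ)/def2-SVP gives for the barrier of a next step computed alike, add the class's median, and the result estimates the B3LYP-D3(BJ)/def2-TZVP barrier within an allowance of 0.6 kcal/mol: among the steps counted the allowance covered eight of ten or more.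

Before anything is added, this step's two barriers stand 4.0 kcal/mol apart; the class's median added gives a sum of 26.1 kcal/mol, 0.6 kcal/mol away: within the allowance.

This step is itself among the 284 steps counted.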